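One bond is drawn as breaking in `C[C:7]1(C)[S:3][CH:5]=[CH:8][CH:6]=[C:2]1c1ccc(Cl)cc1>>C[C:7](C)=[C:2](c1ccc(Cl)cc1)/[CH:6]=[CH:8]\[CH:5]=[S:3]`: S3-C7, and none forms. The reactant is a six-membered ring with one sulfur atom in it. Its saturated carbon, C7, bears two methyl groups, and its neighbour C2 bears the chlorophenyl group. The sulfur atom S3 is also bonded to C5, and the chain C5, C8, C6, C2 carries the two ring double bonds. Breaking S3-C7 leaves further bonds along that chain to be redrawn. S3-C5 rises to a double bond, C7-C2 rises to a double bond, and C6-C8 rises to a double bond. C2-C6 drops to a single bond, and C8-C5 drops to a single bond.

The step drawn here, read from left to right, is a six-electron ring opening of a 2H-thiopyran, in which the bond from sulfur to the saturated ring carbon breaks, to an open-chain thiocarbonyl compound with a cis middle double bond.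

How high does the saddle point of this step stand? From which point is that height counted, and how far does the figure move with the method applied to the same structures? Where in energy does the path end?

One convention applies: read every energy as electronic energy at ωB97M-V/def2-TZVP on geometries from B3LYP-D3(BJ)/def2-SVP in the gas phase unless the sentence names something else, and every barrier as measured from the reactant at its lowest located minimum. On that footing the calculation finds a 30.7 kcal/mol barrier in electronic energy above the reactant at its lowest located minimum at ωB97M-V/def2-TZVP//B3LYP-D3(BJ)/def2-SVP in the gas phase for the ring opening.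

The path has a reactant end of its own, and that minimum is a starting point in its own right. Counted from there, the step has a 30.7 kcal/mol barrier in electronic energy above the minimum at the reactant end of the path at ωB97M-V/def2-TZVP//B3LYP-D3(BJ)/def2-SVP in the gas phase.

Next comes the method applied to these structures. Level after level on the same structures (the saddle point and the minima on both sides, from B3LYP-D3(BJ)/def2-SVP), the barrier in electronic energy above the reactant at its lowest located minimum in the gas phase reads 22.6 kcal/mol at B3LYP-D3(BJ)/def2-SVP, 21.5 kcal/mol at B3LYP/6-31G(d), 28.7 kcal/mol at ωB97X-D/def2-SVP, 29.5 kcal/mol at ωB97X-D/def2-TZVP and 30.7 kcal/mol at ωB97M-V/def2-TZVP. Each of these can be held against the level of the geometry itself. In electronic energy in the gas phase, the change from B3LYP-D3(BJ)/def2-SVP to B3LYP/6-31G(d)//B3LYP-D3(BJ)/def2-SVP lowers the barrier, counted from the reactant at its lowest located minimum, by 1.1 kcal/mol. Next in line, in electronic energy in the gas phase, the change from B3LYP-D3(BJ)/def2-SVP to ωB97X-D/def2-SVP//B3LYP-D3(BJ)/def2-SVP raises the barrier, counted from the reactant at its lowest located minimum, by 6.1 kcal/mol. Last, in electronic energy in the gas phase, the change from B3LYP-D3(BJ)/def2-SVP to ωB97X-D/def2-TZVP//B3LYP-D3(BJ)/def2-SVP raises the barrier, counted from the reactant at its lowest located minimum, by 6.9 kcal/mol.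

The drawn product is an open chain, with S3 doubly bonded to C5 at one end and C7 doubly bonded to C2 at the other. The path ends on an 18.6 kcal/mol reaction energy in electronic energy between the minima at the two ends of the path at B3LYP-D3(BJ)/def2-SVP in the gas phase. The step has a 23.8 kcal/mol reaction energy in electronic energy between the minima at the two ends of the path at ωB97M-V/def2-TZVP//B3LYP-D3(BJ)/def2-SVP in the gas phase.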